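At the reactant end of the path stand two separate molecules, the azide `[N-:6]=[N+:5]=[N:4]c1ccc(Cl)cc1` and the alkyne `[CH:3]#[C:1]CC`. The azide is a chain of three nitrogens: N4 carries the benzene ring with its chlorine in the para position, N5 in the middle has a formal positive charge, and N6 at the open end has a formal negative charge. The alkyne has a triple bond, C1-C3; C1 carries the ethyl group and C3 carries a hydrogen.

The reaction as drawn, with the reacting atoms labelled, is `Clc1ccc([N:4]=[N+:5]=[N-:6])cc1.CC[C:1]#[CH:3]>>CC[c:1]1[n:4](-c2ccc(Cl)cc2)[n:5][n:6][cH:3]1`. The step drawn here, read from left to right, is a 1,3-dipolar cycloaddition of an azide to an alkyne.

Reading the drawn product, each end of the azide chain finds a carbon. N4 joins C1 and N6 joins C3, so two new bonds form: N4-C1 and N6-C3. No bond is drawn as breaking. N5 stays between N4 and N6, and C1 stays joined to C3, so the product holds a ring of five atoms: three nitrogens in a row and two carbons. The ethyl group stays on C1, the chlorophenyl group on N4 and the hydrogen on C3, which places the two substituents on neighbouring ring atoms, C1 and N4. Open are the height of the climb and the place of its top; both come from the calculation.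

For what comes, here the level is B3LYP-D3(BJ)/def2-SVP in the gas phase, energies are told in electronic energy and a barrier is measured from the complex of the two partners, save where something else is named. The bond orders are of Wiberg's kind, in the IAO basis. The pairs N4-C1 and N6-C3 are the ones to look at: at 3% of the stretch of the path in which the bonds change, the electronic energy at B3LYP-D3(BJ)/def2-SVP in the gas phase is 13.9 kcal/mol above the complex of the two partners, with N4-C1 at 2.50 Å (bond order 0.07), N6-C3 at 2.45 Å (0.08).

Where on this path does the transition state lie? The transition state lies at 29% of the stretch of the path in which the bonds change.

How high is that point? The calculation finds a barrier of 19.9 kcal/mol at B3LYP-D3(BJ)/def2-SVP in the gas phase, in electronic energy, above the complex of the two partners. Beside it stands a barrier of 24.6 kcal/mol at ωB97M-V/def2-TZVP//B3LYP-D3(BJ)/def2-SVP in the gas phase, in electronic energy, above the complex of the two partners.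

How far have the two forming bonds come there? The two forming bonds have made 22% of their change in bond order at the transition state, on average: by that measure (under 40% early, over 60% late) it is early; where it lies on the way, in per cent of the stretch, is another measure. The path runs in one stage.

Once more the atoms to look at are N4, C1, N6 and C3: at 52% of the stretch of the path in which the bonds change, the electronic energy at B3LYP-D3(BJ)/def2-SVP in the gas phase is 10.0 kcal/mol above the complex of the two partners, with N4-C1 at 2.07 Å (bond order 0.52), N6-C3 at 1.76 Å (0.75). The point at 52% of that stretch is not the path's end: its energy stands 73.6 kcal/mol above the minimum at the product end of the path. The step has a reaction energy of -63.6 kcal/mol at B3LYP-D3(BJ)/def2-SVP in the gas phase, in electronic energy, between the minima at the two ends of the path.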